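The bonds to make and to break can all be read from this drawing: `CC(C)(c1ccc(Cl)cc1)[C:8]#[CH:2].C[S:5][OH:4]>>CC(C)(c1ccc(Cl)cc1)[C:8](=[CH2:2])[S@:5](C)=[O:4]`.

The step drawn here, read from left to right, is a syn addition of a sulfenic acid to an alkyne over five centres, giving the vinyl sulfoxide.

Two bonds form, C2-H4 and C8-S5, and one breaks, O4-H4. On the alkyne side, the triple bond runs between C2 and C8. C2 is the terminal carbon and carries one hydrogen of its own. C8 carries no hydrogen. Its one substituent is a quaternary carbon bearing two methyl groups and a benzene ring, and that ring has a chlorine para to the point of attachment. The sulfenic acid is a short chain: a methyl group on S5, S5 singly bonded to O4, and O4 capped by H4, the one hydrogen that changes partner. In the product, C2 is a methylene end with two hydrogens, the former H4 being one of them, and C2-C8 is drawn as a double bond. C8 now bears sulfur next to its quaternary carbon. S5 bears three groups: the methyl group, C8 and O4, with oxygen now doubly bonded to sulfur. The drawing gives S5 a defined configuration.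

In the steps of this class two molecules meet at the saddle point; either barrier is a height above the separated molecules; energies, harmonic frequencies and geometries are from B3LYP-D3(BJ)/def2-SVP, gas phase. The zero-point energy is the vibrational energy left at absolute zero; the saddle point's share less the starting point's is added to the electronic barrier. A correction of -1.1 kcal/mol leads from this step's barrier of 3.4 kcal/mol in electronic energy to 2.3 kcal/mol with zero-point energy. -1.3 kcal/mol is the median correction over 338 of the class's steps, and -1.6 kcal/mol to -0.7 kcal/mol holds four in five of them; the step told here lies inside that range. Taking 1.3 kcal/mol off the electronic barrier of each of these steps gave the one with zero-point energy to within 0.6 kcal/mol in at least four cases in five: the margin to keep. What the median correction gives here, 2.1 kcal/mol, misses the computed 2.3 kcal/mol by 0.2 kcal/mol: inside the margin.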